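`n1c(N2CCC3([CH2:3][N:1]([C:5](=[O:6])[C@H:4]4[CH2:7]CCC[NH:2]4)[CH2:8]C3)CC2)nccc1NCc1ccc(Cl)cc1Cl`

The carbonyl carbon C5 carries the oxygen O6 and the ring carbon C4, and C4 belongs to a piperidine: it is bonded to the ring nitrogen, which bears the hydrogen H2, and to the ring methylene C7. The nitrogen N1 carries the methylenes C3 and C8, both members of a five-membered ring. C3 is bonded directly to a spiro carbon, while C8 reaches that carbon through one extra methylene. The spiro carbon also belongs to a second piperidine, whose nitrogen leads to a pyrimidine and on, through an amino group, to a dichlorobenzyl group. The whole molecule is this: `n1c(N2CCC3([CH2:3][N:1]([C:5](=[O:6])[C@H:4]4[CH2:7]CCC[NH:2]4)[CH2:8]C3)CC2)nccc1NCc1ccc(Cl)cc1Cl`. No bond forms or breaks: this is a turn about the carbon-nitrogen bond in a tertiary amide. The moving part is C5-N1, with the piperidine on C4 at one end and the spiro ring system at the other. Both energies and geometries rest on OrbMol v2, a neural network potential. The drawing leaves several matters open. Which ring carbon stands on the side of O6 at each end of the turn? Does N1 keep its three bonds in one plane on the way over, and how far does C5-N1 stretch? Does H2 come toward N1? Does the piperidine on C4 stay still? What does the turn cost?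

Begin with the two ends of the path. The side of O6 is held by C8 in the first minimum and by C3 in the second minimum. Two torsions follow the turn about the moving bond. In the first minimum the dihedral angle O6-C5-N1-C8 is about 10°, at the transition state 67°, in the second minimum about 180°. The torsion angle O6-C5-N1-C3 moves from about -170° through -50° at the saddle point to about -5°. At the transition state both groups on N1 lean toward O6, one on each face of the carbonyl plane. Now read the amide core itself. C5-N1 reads 1.44 Å at the saddle point, against 1.35 Å in the first minimum and 1.35 Å in the second minimum. The angle sum at N1 is 360° in the first minimum, about 330° at the saddle point and 360° in the second minimum. C5-O6 is 1.23 Å in the first minimum, 1.21 Å in the transition structure and 1.23 Å in the second minimum. C5-C4 goes from 1.52 Å in the first minimum to 1.51 Å at the transition state and to 1.53 Å in the second minimum. Next comes the hydrogen on the piperidine nitrogen. In the first minimum the contact H2···N1 is 3.0 Å, at the saddle point 2.2 Å, in the second minimum 3.1 Å. The group joined through C5-C4 turns as well. The torsion angle O6-C5-C4-C7 is about 90° in the first minimum, 87° at the transition state and about -20° in the second minimum.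

The energies complete the walk. The scale is gas-phase electronic energy, from the starting form. The path crosses a saddle point 15.7 kcal/mol above the start. The path was traced from one starting conformer. The second minimum sits 2.0 kcal/mol above the first, which leaves a barrier of 13.7 kcal/mol for the way back. The potential was trained to match ωB97M-V in def2-TZVPD. One limit of this walk remains to be stated. Just one of the two paths over the top was followed.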